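Look at what sits where in `C[C:5](=O)[C@:7]1(C)[CH:4]=[CH:3][C:6](c2ccc(Cl)cc2)=[CH:9]1>>C[C:5](=O)[C@H:4]1[C:7](C)=[CH:9][C:6](c2ccc(Cl)cc2)=[CH:3]1`. C7 carries a methyl group and the acetyl group, whose carbonyl carbon is C5, while its neighbour C4 carries a hydrogen. The chlorophenyl group stands on C6, and C9 and C3 each carry a hydrogen. The drawn reactant has a ring of five carbons. On the right-hand side the acetyl group stands on C4, C4 keeps its hydrogen, and the methyl group stays on C7. So C5-C4 forms and C5-C7 breaks. Around the ring, C4-C3 drops to a single bond and C6-C9 drops to a single bond, while C7-C9 rises to a double bond and C3-C6 rises to a double bond.

As drawn, from left to right, this step is a [1,5]-sigmatropic shift of an acyl group around a cyclopentadiene ring.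

What would one expect from these structures alone? The forecaster pictured C5 straddling C7 and C4 with partial bonds to both. It reasoned that the carbonyl pi* orbital could accept electron density from the ring during the crossing, and it thought this would stabilise the bridged structure. It judged the barrier from that stabilisation. It assumed the product to be noticeably more stable than the reactant, and it concluded that the transition state should come early. The forecaster expected the breaking of C5-C7 and the forming of C5-C4 to run in concert, since it pictured a symmetric bridge. A single saddle point should carry the whole path in one stage.

Now we turn to the calculation and walk the path from the reactant end. Energies are given in electronic energy at B3LYP-D3(BJ)/def2-SVP in the gas phase, unless something else is named, and a barrier is counted from the minimum at the reactant end of the path. By bond order is meant the Wiberg bond order in the IAO basis, by charge the IAO charge.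

Where does the transition state lie? The transition state comes at 51% of the stretch of the path in which the bonds change. At the saddle point we watch C5 between C7 and C4: 51% into the stretch of the path in which the bonds change, the electronic energy at B3LYP-D3(BJ)/def2-SVP in the gas phase stands at 18.8 kcal/mol above the minimum at the reactant end of the path; C5-C4 is 1.94 Å long (bond order 0.40), C5-C7 is 1.94 Å long (0.41). The blind forecast that the transition state would be early does not hold: judged by how far the bond changes have come, the transition state is central.

How high is that saddle point? The calculation puts the climb at a barrier of 18.8 kcal/mol in electronic energy above the minimum at the reactant end of the path at B3LYP-D3(BJ)/def2-SVP in the gas phase. Beside it stands a barrier of 21.5 kcal/mol in electronic energy above the minimum at the reactant end of the path at ωB97M-V/def2-TZVP//B3LYP-D3(BJ)/def2-SVP in the gas phase. The blind forecast of 22.0 kcal/mol for the barrier in electronic energy above the minimum at the reactant end of the path at B3LYP-D3(BJ)/def2-SVP in the gas phase lies 3.2 kcal/mol over the calculated value.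

Do the two drawn bonds change together or one after the other? The blind forecast that the two bonds would change together along the path is left without a verdict here. As to the shape of the path, the forecast that the path would run in one stage holds: the path runs in one stage.

Beyond the saddle point we stay with C5-C4 and C5-C7: 98% into the stretch of the path in which the bonds change, the electronic energy at B3LYP-D3(BJ)/def2-SVP in the gas phase stands at 2.5 kcal/mol above the minimum at the reactant end of the path; C5-C4 is 1.58 Å long (bond order 0.87), C5-C7 is 2.28 Å long (0.07).

At 98% of that stretch the path is not yet at its end: the energy there lies 5.4 kcal/mol above the minimum at the product end of the path. The calculation finds a -2.9 kcal/mol reaction energy in electronic energy between the minima at the two ends of the path at B3LYP-D3(BJ)/def2-SVP in the gas phase.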